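Across `C[C:7](=O)[O:1]/[CH:2]=[CH:5]\[CH:8]=[N:6]\c1ccccc1Cl>>C[C:7](=O)[N:6](c1ccccc1Cl)/[CH:8]=[CH:5]\[CH:2]=[O:1]`, N6-C7 forms and O1-C7 breaks. As drawn, from left to right, this step is a 1,5-shift of an acyl group from oxygen to nitrogen.

The reactant, `C[C:7](=O)[O:1]/[CH:2]=[CH:5]\[CH:8]=[N:6]\c1ccccc1Cl`, is an enol acetate: O1 joins the acetyl carbon C7 to the vinyl carbon C2. A chain of five atoms runs from O1 through C2, C5 and C8 to the imine nitrogen N6. C2, C5 and C8 each carry one hydrogen. As drawn, O1 and C8 stand on the same side of the C2-C5 double bond. The substituent on N6 is an ortho-chlorophenyl group, whose chlorine sits on the carbon next to the one bonded to N6. C7 carries a methyl group and a doubly bonded oxygen. The product, `CC(=O)N(/C=C\C=O)c1ccccc1Cl`, is an enamide that ends in an aldehyde.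

C7 passes from O1 to N6. N6 is now an amide nitrogen with three carbon neighbours: C7, C8 and the ring carbon of the chlorophenyl group. O1 is bonded to C2 alone. C2-O1 rises to a double bond, and C2 is the aldehyde carbon. C5-C2 drops to a single bond, C8-C5 rises to a double bond, and N6-C8 drops to a single bond.

The geometries are those optimised in the gas phase, and a solvent model enters by single-point energies on them; the zero of every barrier is the reactant at its lowest located minimum; the barriers told here are electronic energies, all at B3LYP-D3(BJ)/def2-SVP. This step has a barrier of 11.9 kcal/mol in the gas phase and one of 11.3 kcal/mol in a conductor-like polarizable continuum model of acetonitrile: the change of medium shifts the barrier by -0.6 kcal/mol. Among the steps counted for the class, 155 in all, the shifts centre on a median of -1.8 kcal/mol, with eight of ten inside -2.9 kcal/mol to -0.5 kcal/mol; this step, itself counted, lies within that span. Should a further step of the class come up, the barrier in the gas phase less 1.8 kcal/mol serves as the estimate of the one in the conductor-like model of acetonitrile, in most cases within 1.3 kcal/mol (so far does the span reach from its median); the margin is on the shift alone, not on how true the continuum model is; the margin of this class is larger than half of its median shift (1.3 kcal/mol against 1.8 kcal/mol): in eight of ten counted steps the barrier shifts the same way, by -2.9 kcal/mol at one end and -0.5 kcal/mol at the other. For the step at hand, 11.9 kcal/mol less 1.8 kcal/mol gives 10.1 kcal/mol; the calculation in the conductor-like model of acetonitrile gives 11.3 kcal/mol, and that leaves 1.2 kcal/mol, inside the margin; the barrier in the gas phase, left as it is, lies 0.6 kcal/mol from the value computed in the conductor-like model of acetonitrile: nearer than the rule's estimate.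

How often such an estimate holds was counted on some computed cases of the class; for further cases it may hold less often.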